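Two bonds have to be made in `FC(F)[C:5]#[N+:9][S-:2].C[C:3](C)=[N:8]C1CC1>>C[C:3]1(C)[C:5](C(F)F)=[N:9][S:2][N:8]1C1CC1`: C5-C3 and S2-N8. Carbon meets carbon at the one, and sulfur meets nitrogen at the other. No bond is drawn as breaking outright. C3-N8 drops to a single bond, and C5-N9 is drawn triple on the left and double on the right.

What do the partners carry? In the left-hand molecule, C5 bears the difluoromethyl group, N9 has a formal positive charge and S2 a formal negative one. In the right-hand molecule, C3 bears two methyl groups and N8 a cyclopropyl group. With C5-C3 and S2-N8 formed, the atoms C3, C5, N9, S2 and N8 make a five-membered ring.

What kind of step is this? As drawn, from left to right, this step is a 1,3-dipolar cycloaddition of a nitrile sulfide to an imine. This way round is one of two ways in which these two partners could add; calculation alone does not settle which way such partners take in an experiment.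

How high is the saddle point of this step? The saddle point and the minima on both sides were optimised at B3LYP-D3(BJ)/def2-SVP, and every further level in this text is a single point on those geometries. Here the level is B3LYP-D3(BJ)/def2-SVP in the gas phase, energies are told in electronic energy and a barrier is measured from the separated molecules, save where something else is named. The calculation finds a 7.8 kcal/mol barrier in electronic energy above the separated molecules at B3LYP-D3(BJ)/def2-SVP in the gas phase. The two sides of the step stand apart by a reaction energy that comes to -35.6 kcal/mol in electronic energy between the separate, relaxed molecules of the two sides at B3LYP-D3(BJ)/def2-SVP in the gas phase.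

How much of this depends on the level? That question is open, and it can be taken one change at a time.

What happens if the functional stays and the basis set changes? On those geometries the answer is an 8.2 kcal/mol barrier in electronic energy above the separated molecules at B3LYP-D3(BJ)/6-31G(d)//B3LYP-D3(BJ)/def2-SVP in the gas phase. Beside it stands a reaction energy that comes to -35.4 kcal/mol in electronic energy between the separate, relaxed molecules of the two sides at B3LYP-D3(BJ)/6-31G(d)//B3LYP-D3(BJ)/def2-SVP in the gas phase. In electronic energy in the gas phase, the change from B3LYP-D3(BJ)/def2-SVP to B3LYP-D3(BJ)/6-31G(d)//B3LYP-D3(BJ)/def2-SVP moves the barrier, counted from the separated molecules, by 0.4 kcal/mol: the two values count as about the same.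

What happens if the basis set of the geometry stays and the functional changes? On the same geometries the barrier comes out as an 8.0 kcal/mol barrier in electronic energy above the separated molecules at PBE0-D3(BJ)/def2-SVP//B3LYP-D3(BJ)/def2-SVP in the gas phase. For the two sides there is a reaction energy that comes to -43.6 kcal/mol in electronic energy between the separate, relaxed molecules of the two sides at PBE0-D3(BJ)/def2-SVP//B3LYP-D3(BJ)/def2-SVP in the gas phase. In electronic energy in the gas phase, the change from B3LYP-D3(BJ)/def2-SVP to PBE0-D3(BJ)/def2-SVP//B3LYP-D3(BJ)/def2-SVP moves the barrier, counted from the separated molecules, by 0.2 kcal/mol: the two values count as about the same.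

What does a third functional give? It comes here with two basis sets, taken one after the other. On those geometries the first of the two has a 13.3 kcal/mol barrier in electronic energy above the separated molecules at M06-2X/6-31G(d)//B3LYP-D3(BJ)/def2-SVP in the gas phase, next to a reaction energy that comes to -41.9 kcal/mol in electronic energy between the separate, relaxed molecules of the two sides at M06-2X/6-31G(d)//B3LYP-D3(BJ)/def2-SVP in the gas phase. In electronic energy in the gas phase, the change from B3LYP-D3(BJ)/def2-SVP to M06-2X/6-31G(d)//B3LYP-D3(BJ)/def2-SVP raises the barrier, counted from the separated molecules, by 5.5 kcal/mol.

And with the second basis set? Here the saddle point stands at a 16.4 kcal/mol barrier in electronic energy above the separated molecules at M06-2X/def2-TZVP//B3LYP-D3(BJ)/def2-SVP in the gas phase. The two sides come with a reaction energy that comes to -39.9 kcal/mol in electronic energy between the separate, relaxed molecules of the two sides at M06-2X/def2-TZVP//B3LYP-D3(BJ)/def2-SVP in the gas phase. In electronic energy in the gas phase, the change from B3LYP-D3(BJ)/def2-SVP to M06-2X/def2-TZVP//B3LYP-D3(BJ)/def2-SVP raises the barrier, counted from the separated molecules, by 8.6 kcal/mol.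

One level remains, with a fourth functional and a basis set of its own. What does it give for this saddle point? The answer is a 15.0 kcal/mol barrier in electronic energy above the separated molecules at ωB97X-D/6-311+G(d,p)//B3LYP-D3(BJ)/def2-SVP in the gas phase. Its figure for the two sides is a reaction energy that comes to -39.6 kcal/mol in electronic energy between the separate, relaxed molecules of the two sides at ωB97X-D/6-311+G(d,p)//B3LYP-D3(BJ)/def2-SVP in the gas phase. In electronic energy in the gas phase, the change from B3LYP-D3(BJ)/def2-SVP to ωB97X-D/6-311+G(d,p)//B3LYP-D3(BJ)/def2-SVP raises the barrier, counted from the separated molecules, by 7.2 kcal/mol.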